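`c1ccc(/[C:6](=[CH:3]\COC[CH:2]=[CH2:1])[CH:4]=[CH2:7])nc1`

A pyridine ring sits on C6, bonded through the ring carbon next to its nitrogen. C6 is double-bonded to C3 and single-bonded to C4, and C4 is double-bonded to the terminal carbon C7. The atoms C3, C6, C4 and C7 therefore make a chain of two double bonds joined by a single bond. C3 also bears a methylene group, which leads through an ether oxygen to a second methylene group and on to C2. C2 is double-bonded to the terminal carbon C1.

The step as drawn is `c1ccc(/[C:6](=[CH:3]\COC[CH:2]=[CH2:1])[CH:4]=[CH2:7])nc1>>c1ccc([C:6]2=[CH:4][CH2:7][CH2:1][C@H:2]3COC[C@@H:3]32)nc1`. As drawn, from left to right, this step is an intramolecular Diels-Alder reaction.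

Which bonds change? The bonds C3-C2 and C7-C1 form. C6-C4 rises to a double bond. C3-C6 drops to a single bond, and so do C4-C7 and C2-C1. The product has a six-membered carbocycle made of C3, C6, C4, C7, C1 and C2, and this ring shares C3-C2 with a five-membered ring that holds the oxygen.

Where was the saddle point found? The saddle point and the minima on both sides were optimised at B3LYP-D3(BJ)/def2-SVP, and every other level here is a single point on those geometries. At the saddle point the ring fusion is trans.

How high is the barrier, and how far does that number differ from level to level? For all that comes next, unless the sentence names something else, read every energy as electronic energy at B3LYP-D3(BJ)/def2-SVP in the gas phase and every barrier as measured from the reactant at its lowest located minimum.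

Take the shifts one at a time, beginning with a different basis set. With B3LYP-D3(BJ)/def2-SVP as the reference, B3LYP/6-31G(d)//B3LYP-D3(BJ)/def2-SVP gives a barrier, counted from the reactant at its lowest located minimum, that is 1.7 kcal/mol higher, in electronic energy in the gas phase (this shift includes the effect of dropping the dispersion correction).

What does the dispersion term do on its own? At B3LYP-D3(BJ)/def2-SVP, in electronic energy, the D3(BJ) dispersion term lowers the barrier, counted from the reactant at its lowest located minimum, by 1.6 kcal/mol.

And at a level that carries a different functional and a different basis set? With B3LYP-D3(BJ)/def2-SVP as the reference, M06-2X/6-311+G(d,p)//B3LYP-D3(BJ)/def2-SVP gives a barrier, counted from the reactant at its lowest located minimum, that is 4.0 kcal/mol higher, in electronic energy in the gas phase.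

One last level keeps the basis set and the dispersion term of the reference and changes the functional. With B3LYP-D3(BJ)/def2-SVP as the reference, PBE0-D3(BJ)/def2-SVP//B3LYP-D3(BJ)/def2-SVP gives a barrier, counted from the reactant at its lowest located minimum, that is 2.7 kcal/mol lower, in electronic energy in the gas phase.

With the shifts told, the barriers themselves remain. On the geometries optimised at B3LYP-D3(BJ)/def2-SVP, the saddle point's and those of the minima on both sides, the barrier in electronic energy above the reactant at its lowest located minimum in the gas phase comes to 19.6 kcal/mol at B3LYP-D3(BJ)/def2-SVP, 21.3 kcal/mol at B3LYP/6-31G(d), 21.2 kcal/mol at B3LYP/def2-SVP, 23.6 kcal/mol at M06-2X/6-311+G(d,p) and 16.9 kcal/mol at PBE0-D3(BJ)/def2-SVP.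

What about the two ends of the step, reactant and product? The calculation assigns the step a -38.4 kcal/mol reaction energy between the reactant and the product, each at its lowest located minimum, in electronic energy at B3LYP-D3(BJ)/def2-SVP in the gas phase. Beside it stands a -38.5 kcal/mol reaction energy between the reactant and the product, each at its lowest located minimum, in electronic energy at B3LYP/6-31G(d)//B3LYP-D3(BJ)/def2-SVP in the gas phase. Next comes a -38.8 kcal/mol reaction energy between the reactant and the product, each at its lowest located minimum, in electronic energy at B3LYP/def2-SVP//B3LYP-D3(BJ)/def2-SVP in the gas phase. The single point with the third name gives a -38.6 kcal/mol reaction energy between the reactant and the product, each at its lowest located minimum, in electronic energy at M06-2X/6-311+G(d,p)//B3LYP-D3(BJ)/def2-SVP in the gas phase. The list closes with a -49.4 kcal/mol reaction energy between the reactant and the product, each at its lowest located minimum, in electronic energy at PBE0-D3(BJ)/def2-SVP//B3LYP-D3(BJ)/def2-SVP in the gas phase.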